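`CCC[C@H:4]([C:5]#[CH:2])[O:9][S:1]C`

What does this rearrangement do to its atoms, and how firm is the figure for its barrier?

Start with the ring that the reacting atoms form at the transition state, five atoms in all, S1, O9, C4, C5 and C2, and keep the reaction in view: `CCC[C@H:4]([C:5]#[CH:2])[O:9][S:1]C>>CCC[CH:4]=[C:5]=[CH:2][S@@:1](C)=[O:9]`. Read the left side atom by atom. C4 is a carbon with one hydrogen, and it carries a propyl chain, the alkyne carbon C5 and the oxygen O9. O9 links C4 to S1, and S1 carries a methyl group. C5 is joined by a triple bond to C2, the terminal alkyne carbon with its one hydrogen. As drawn on this side, the five atoms are an open chain, with S1 at one end and C2 at the other.

Now read the right side, a sulfoxide on an allene. C4 keeps its hydrogen and its propyl chain. C5 has a double bond on each side, to C4 and to C2. C2 keeps its hydrogen and now carries sulfur. S1 has a single bond to the methyl group, a single bond to C2 and a double bond to O9.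

Set the two sides next to each other. C2-S1 forms, joining the two ends of the chain. C4-O9 breaks. C5-C4 rises to a double bond, and O9-S1 rises to a double bond. C2-C5, a triple bond on the left, is a double bond on the right. The propyl chain and the methyl group keep all their bonds. The drawn stereocentre of the reactant is C4, and the drawn stereocentre of the product is S1. All of these changes belong to one step, and the path of that step has one saddle point between two minima.

Each number in a solvent rests on single points at the gas-phase geometries, in electronic energy at B3LYP-D3(BJ)/def2-SVP, and is set against the gas phase; the barrier is counted from the minimum at the reactant end of the path; up to 0.5 kcal/mol counts as about the same. For this step the calculation finds a barrier of 19.6 kcal/mol in the gas phase. The conductor-like model lowers the barrier by 0.2 kcal/mol in acetonitrile and lowers it by 0.1 kcal/mol in toluene: both count as about the same as in the gas phase. SMD lowers the barrier by 0.5 kcal/mol in acetonitrile and lowers it by 0.5 kcal/mol in toluene: both count as about the same as in the gas phase. For each solvent the two continuum models, the conductor-like one and SMD, give barriers within 0.5 kcal/mol of each other. Charges are IAO charges. The labelled atoms are S1, O9, C4, C5 and C2 as drawn, that is the sulfur, the oxygen and the three carbons of the chain, and the bonds that change at them are C2-S1, C4-O9, C5-C4, O9-S1 and C2-C5. At the transition state the labelled atoms bear 0.51 e more charge, signs aside, than at the reactant end of the path. Of every 100 steps computed alike whose labelled atoms bear over 0.10 e more charge, signs aside, at the transition state, acetonitrile in the conductor-like model lowers the barrier in 64, leaves it about the same in 20 and raises it in 16: this step is one of the 20 with about the same barrier; in SMD acetonitrile leaves this step's barrier about the same.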